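`C[Si](C)(C)C[C@@H:3]1[CH:4]=[CH:2][CH2:7][O:1][S@@:9]1=O`

Look first at what sits on the ring. C3 carries a trimethylsilylmethyl group and is bonded to S9, which bears a doubly bonded oxygen. O1 links S9 to the methylene carbon C7, and C4 and C2 are the two carbons of the ring double bond. The sultine ring has six atoms. Here is the step as drawn: `C[Si](C)(C)C[C@@H:3]1[CH:4]=[CH:2][CH2:7][O:1][S@@:9]1=O>>C[Si](C)(C)C/[CH:3]=[CH:4]/[CH:2]=[CH2:7].O=[S:9]=[O:1]`. As drawn, from left to right, this step is a retro-hetero-Diels-Alder loss of sulfur dioxide from a sultine to a diene.

What must change? C3-S9 breaks, and C7-O1 breaks. C4-C2 drops to a single bond, while C3-C4 and C2-C7 each rise to a double bond. O1-S9 rises to a double bond as well.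

How high should the climb be? The forecaster reasoned that the trimethylsilylmethyl group would stabilise partial positive charge building at C3 and that this would lower the barrier. It reasoned that the separated products should still lie above the sultine, since sigma bonds are traded for pi bonds and some conjugation.

Now you need a convention: barriers are counted from the reactant at its lowest located minimum; unless something else is named they are given in electronic energy, in the gas phase, at ωB97M-V/def2-TZVP//B3LYP-D3(BJ)/def2-SVP. The calculation gives a 26.7 kcal/mol barrier in electronic energy above the reactant at its lowest located minimum at ωB97M-V/def2-TZVP//B3LYP-D3(BJ)/def2-SVP in the gas phase. Concerning the height of the climb, the blind forecast of 18.0 kcal/mol for the barrier in electronic energy above the reactant at its lowest located minimum at ωB97M-V/def2-TZVP//B3LYP-D3(BJ)/def2-SVP in the gas phase was 8.7 kcal/mol too low.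

What happens when you change the kind of energy? Adding zero-point energy brings you to a 25.0 kcal/mol barrier in electronic energy with zero-point energy above the reactant at its lowest located minimum at ωB97M-V/def2-TZVP//B3LYP-D3(BJ)/def2-SVP in the gas phase. Next comes a 25.2 kcal/mol barrier in enthalpy above the reactant at its lowest located minimum at ωB97M-V/def2-TZVP//B3LYP-D3(BJ)/def2-SVP in the gas phase. The free energy offers a 24.6 kcal/mol barrier in free energy (harmonic, 1 atm) above the reactant at its lowest located minimum at ωB97M-V/def2-TZVP//B3LYP-D3(BJ)/def2-SVP in the gas phase.

What about soft vibrations? The treatment of low modes after Grimme places each vibration's entropy between that of a harmonic oscillator and that of a free rotor, closer to the rotor the softer the vibration, while zero-point energy and enthalpy stay harmonic. With it you have a 24.6 kcal/mol barrier in free energy (low modes after Grimme, 1 atm) above the reactant at its lowest located minimum at ωB97M-V/def2-TZVP//B3LYP-D3(BJ)/def2-SVP in the gas phase. Changing the standard state gives a 24.6 kcal/mol barrier in free energy (harmonic, 1 M) above the reactant at its lowest located minimum at ωB97M-V/def2-TZVP//B3LYP-D3(BJ)/def2-SVP in the gas phase. Making both changes gives a 24.6 kcal/mol barrier in free energy (low modes after Grimme, 1 M) above the reactant at its lowest located minimum at ωB97M-V/def2-TZVP//B3LYP-D3(BJ)/def2-SVP in the gas phase.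

Now keep the geometries and change the level. The barrier in electronic energy above the reactant at its lowest located minimum in the gas phase, always with the saddle point and the minima on both sides as optimised at B3LYP-D3(BJ)/def2-SVP, comes to 19.8 kcal/mol at B3LYP-D3(BJ)/def2-SVP, 16.5 kcal/mol at B3LYP-D3(BJ)/def2-TZVP, 28.3 kcal/mol at M06-2X/6-311+G(d,p), 25.2 kcal/mol at PBE0-D3(BJ)/def2-SVP and 26.7 kcal/mol at ωB97M-V/def2-TZVP. Take each level in turn against the geometry's own. Set against B3LYP-D3(BJ)/def2-SVP, B3LYP-D3(BJ)/def2-TZVP//B3LYP-D3(BJ)/def2-SVP lowers the barrier, counted from the reactant at its lowest located minimum, by 3.3 kcal/mol, both in electronic energy in the gas phase. Set against B3LYP-D3(BJ)/def2-SVP, M06-2X/6-311+G(d,p)//B3LYP-D3(BJ)/def2-SVP raises the barrier, counted from the reactant at its lowest located minimum, by 8.5 kcal/mol, both in electronic energy in the gas phase. Set against B3LYP-D3(BJ)/def2-SVP, PBE0-D3(BJ)/def2-SVP//B3LYP-D3(BJ)/def2-SVP raises the barrier, counted from the reactant at its lowest located minimum, by 5.4 kcal/mol, both in electronic energy in the gas phase.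

And a solvent? Start with toluene: going from the gas phase to a conductor-like polarizable continuum model of toluene at B3LYP-D3(BJ)/def2-SVP, in electronic energy, moves the barrier, counted from the reactant at its lowest located minimum, by 0.3 kcal/mol, which counts as about the same. Going from the gas phase to the SMD (solvation model based on density) continuum model of toluene at B3LYP-D3(BJ)/def2-SVP, in electronic energy, moves the barrier, counted from the reactant at its lowest located minimum, by 0.1 kcal/mol, which counts as about the same. Then take acetonitrile: going from the gas phase to a conductor-like polarizable continuum model of acetonitrile at B3LYP-D3(BJ)/def2-SVP, in electronic energy, moves the barrier, counted from the reactant at its lowest located minimum, by 0.6 kcal/mol, which counts as about the same. Going from the gas phase to the SMD (solvation model based on density) continuum model of acetonitrile at B3LYP-D3(BJ)/def2-SVP, in electronic energy, moves the barrier, counted from the reactant at its lowest located minimum, by 0.3 kcal/mol, which counts as about the same.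

Where does the step lead? The path ends at a reaction energy of 5.0 kcal/mol in electronic energy between the minima at the two ends of the path at ωB97M-V/def2-TZVP//B3LYP-D3(BJ)/def2-SVP in the gas phase. The calculation also has a reaction energy of 6.7 kcal/mol in electronic energy between the minima at the two ends of the path at B3LYP-D3(BJ)/def2-SVP in the gas phase. It further finds a reaction energy of 6.8 kcal/mol in electronic energy between the separate, relaxed molecules of the two sides at ωB97M-V/def2-TZVP//B3LYP-D3(BJ)/def2-SVP in the gas phase. The blind forecast of 9.0 kcal/mol for the reaction energy in electronic energy between the separate, relaxed molecules of the two sides at ωB97M-V/def2-TZVP//B3LYP-D3(BJ)/def2-SVP in the gas phase was 2.2 kcal/mol too high.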